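`Fc1ccc([C:1]2=[C:2](F)[C:3](=[O:4])[C:7](=[O:6])[O:5]2)cc1>>[O+:6]#[C-:7].Fc1ccc([C:1](=[O:5])[C:2](F)=[C:3]=[O:4])cc1`

`COC(=O)O[C:1]1=[C:2](F)[C:3](=[O:4])[C:7](=[O:6])[O:5]1>>COC(=O)O[C:1]([C:2](F)=[C:3]=[O:4])=[O:5].[C-:7]#[O+:6]`

The two reactions drawn here belong to one class: read from left to right, each is a loss of carbon monoxide from a furan-2,3-dione to an alpha-oxoketene.

The 4-fluorophenyl member and the methoxycarbonyloxy member start from the same five-membered ring, with one oxygen and four carbons in it. Going round the ring, O5 is joined to C1, C1 carries a double bond to C2, and C2 bears a fluorine. C3 is a ketone carbon with O4 on it, and C7 is a carbonyl carbon with O6 on it, bonded to both C3 and O5.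

The reacting part is the same in both. The bonds O5-C7 and C7-C3 break, and no new bond forms as drawn. C7 leaves with O6 as carbon monoxide, and the ring is gone. O5-C1 rises to a double bond, C2-C1 drops to a single bond, C3-C2 rises to a double bond, and C7-O6 rises to a triple bond. C3 ends up as the middle carbon of a ketene unit, joined to C2 and O4.

The one change between the two is the group on C1. In the 4-fluorophenyl member, C1 holds a benzene ring through one of its carbons, with a fluorine on the opposite ring position. In the methoxycarbonyloxy member, C1 holds an oxygen, which is joined to a carbonyl carbon carrying a methoxy group. C1 is an end of neither breaking bond. It stands next to O5, an end of O5-C7.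

Each reaction gives carbon monoxide and an open-chain alpha-oxoketene, in which C1 is a carbonyl carbon holding its member's group and C2 holds its fluorine.

Two barriers that lie 1.0 kcal/mol or less apart count as too close to call; the barriers are given in electronic energy, in the gas phase; both levels use one set of geometries, optimised at B3LYP-D3(BJ)/def2-SVP; a barrier means, for both members, the height above the reactant at its lowest located minimum.

The 4-fluorophenyl member comes to a barrier of 35.0 kcal/mol at M06-2X/def2-TZVP, the methoxycarbonyloxy member to one of 22.3 kcal/mol, a gap of 12.7 kcal/mol with the methoxycarbonyloxy member as the lower.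

The barriers at ωB97M-V/def2-TZVP are 33.2 kcal/mol for the 4-fluorophenyl member and 21.3 kcal/mol for the methoxycarbonyloxy member; the gap is 11.9 kcal/mol, and the lower barrier is the methoxycarbonyloxy member's.

The barriers move by -1.8 kcal/mol for the 4-fluorophenyl member and by -1.0 kcal/mol for the methoxycarbonyloxy member between M06-2X/def2-TZVP and ωB97M-V/def2-TZVP; the methoxycarbonyloxy member's barrier less the 4-fluorophenyl member's makes a gap of -12.7 kcal/mol before the change and of -11.9 kcal/mol after, a move of 0.8 kcal/mol.

With 391 pairs of 284 reactions of this class counted, a single barrier moves by a median of 1.2 kcal/mol, the gap of a pair by a median of 0.2 kcal/mol, signs left aside; eight of ten gaps stay within 0.6 kcal/mol; the order that is called at M06-2X/def2-TZVP, in 226 pairs, stands at ωB97M-V/def2-TZVP in 213, is turned round in none and is too close to call in 13; this pair is among those counted.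

Where a further pair of the class comes in, what the gap is at M06-2X/def2-TZVP serves as the estimate at ωB97M-V/def2-TZVP, and eight of ten stay within 0.6 kcal/mol of that; a barrier by itself moves by 1.2 kcal/mol in the median, at least twice as far as a gap (0.2 kcal/mol); these numbers are on the change of level alone, not on how true either level is.

Worked on this pair: a move of 0.8 kcal/mol, beyond the allowance of 0.6 kcal/mol; the methoxycarbonyloxy member has the lower barrier at M06-2X/def2-TZVP and at ωB97M-V/def2-TZVP alike: the order holds.

How often such an estimate holds was counted on some computed cases of the class; for further cases it may hold less often.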